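`COC[C:11]1=[CH:8][C@H:7]2[CH2:5][CH2:3][C@@H:1]1[C:10](C#N)=[C:4]2C#N>>COC[c:11]1[cH:8][cH:7][c:4](C#N)[c:10](C#N)[cH:1]1.[CH2:5]=[CH2:3]`

`CC(=O)N(C)[C:11]1=[CH:8][C@@H:7]2[CH2:5][CH2:3][C@H:1]1[C:10](C#N)=[C:4]2C#N>>CC(=O)N(C)[c:11]1[cH:8][cH:7][c:4](C#N)[c:10](C#N)[cH:1]1.[CH2:5]=[CH2:3]`

As drawn, from left to right, either reaction is a retro-Diels-Alder loss of an alkene from a bicyclooctadiene to an arene.

The single change in constitution between the two sits on C11: the methoxymethyl member carries a methoxymethyl group there, the acetyl(methyl)amino member an acetyl(methyl)amino group. In the methoxymethyl member a methylene carbon is bonded to C11, and the methoxy oxygen stands on that methylene. In the acetyl(methyl)amino member C11 is bonded directly to a nitrogen, which also bears a methyl group and an acetyl group. Everything else in the drawing is shared, apart from the handedness of the bicyclic skeleton, which does not affect the barriers.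

Each reactant is a bicyclooctadiene with C1 and C7 as its bridgeheads. Three two-carbon bridges link them. One is C11 and C8, joined by a double bond. One is C10 and C4, also joined by a double bond, with a cyano group on each of those carbons. One is the saturated bridge of the methylene carbons C3 and C5, with C3 bonded to C1 and C5 bonded to C7.

Two bonds break in both reactions: C1-C3 and C7-C5. No bond forms between atoms that were unbonded. C3-C5 rises to a double bond, and that ethene is one of the two products. The carbons C1, C11, C8, C7, C4 and C10 stay bonded in one ring, the benzene ring of the arene. On that ring C11 stands para to C4 and meta to C10.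

The varied group sits on C11, which is on neither breaking bond. C11 is next to C1, an atom at one end of a breaking bond.

The numbers compared are electronic energies in the gas phase; no lower barrier is named where the two lie within 1.0 kcal/mol; for either member a barrier is the height above the reactant at its lowest located minimum; both levels are asked on one set of geometries, optimised at B3LYP-D3(BJ)/def2-SVP.

At M06-2X/def2-TZVP one finds a barrier of 34.1 kcal/mol for the methoxymethyl member and of 35.3 kcal/mol for the acetyl(methyl)amino member, a gap of 1.2 kcal/mol with the methoxymethyl member as the lower.

At ωB97M-V/def2-TZVP the barrier is 37.2 kcal/mol for the methoxymethyl member and 37.9 kcal/mol for the acetyl(methyl)amino member; with 0.7 kcal/mol between the two, the barriers are too close to call.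

From M06-2X/def2-TZVP to ωB97M-V/def2-TZVP the methoxymethyl member's barrier moves by +3.1 kcal/mol and the acetyl(methyl)amino member's by +2.6 kcal/mol; taken as the acetyl(methyl)amino member's barrier less the methoxymethyl member's, the gap is +1.2 kcal/mol at M06-2X/def2-TZVP and +0.7 kcal/mol at ωB97M-V/def2-TZVP, a move of 0.5 kcal/mol.

Across 86 counted pairs of 83 reactions in this class, by size, the median move is 3.2 kcal/mol for a barrier and 0.1 kcal/mol for a gap, and eight gaps of ten move by 0.3 kcal/mol or less; the order that is called at M06-2X/def2-TZVP, in 38 pairs, stands at ωB97M-V/def2-TZVP in 35, is turned round in none and is too close to call in 3; this pair is one of those counted.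

As for a further pair of this class, the gap at ωB97M-V/def2-TZVP is usually found within 0.3 kcal/mol of the gap at M06-2X/def2-TZVP; the barriers themselves move at least twice as far: 3.2 kcal/mol in the median against 0.1 kcal/mol; these numbers are on the change of level alone, not on how true either level is.

Worked on this pair: a move of 0.5 kcal/mol, beyond the 0.3 kcal/mol that eight of ten keep; the pair's order, called at M06-2X/def2-TZVP, comes too close to call at ωB97M-V/def2-TZVP.

How often such an estimate holds was counted on some computed cases of the class; for further cases it may hold less often.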